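`COC(=O)Oc1cc[c:2](-[c:9]2[n:8][o:1][c:4](=O)[o:6]2)cc1`

Question: which bonds does the step below make and break, and where does it stand in its class?

At the reacting atoms the drawing shows these groups: C9 holds N8 and O6 in a heterocycle and carries the benzene ring through C2, and para to C2 that benzene ring bears a methyl carbonate group, attached through one of its oxygens. The step as drawn is `COC(=O)Oc1cc[c:2](-[c:9]2[n:8][o:1][c:4](=O)[o:6]2)cc1>>COC(=O)Oc1cc[c:2]([N:8]=[C:9]=[O:6])cc1.O=[C:4]=[O:1]`. The step drawn here, read from left to right, is a loss of carbon dioxide from a dioxazolone to an isocyanate (the Lossen type).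

The reactant is an aryl dioxazolone, a five-membered ring of two carbons, two oxygens and one nitrogen with an aryl group on one of its carbons. Within that ring N8 is bonded to O1, O1 to C4, and C4, which also carries a carbonyl oxygen outside the ring, to O6. The product side holds two separate molecules. One is the aryl isocyanate `COC(=O)Oc1cc[c:2]([N:8]=[C:9]=[O:6])cc1`, in which C2 carries N8, N8 is doubly bonded to C9, and C9 is doubly bonded to O6. The other is carbon dioxide, `O=[C:4]=[O:1]`, built from C4, O1 and the former carbonyl oxygen. C2-N8 is the new bond on the product side. C2-C9, N8-O1 and C4-O6 are gone, and the last two of these are the ring bonds that open the heterocycle. C2 passes from C9 to N8. C9-O6 rises to a double bond, and O1-C4 rises to a double bond.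

One set of geometries, optimised at B3LYP-D3(BJ)/def2-SVP, serves both levels; the energies are electronic, in the gas phase; each reaction energy is taken between the separate, relaxed molecules of the two sides. From B3LYP/def2-SVP to B3LYP-D3(BJ)/def2-SVP this step's reaction energy goes from -43.9 kcal/mol to -40.4 kcal/mol, a shift of +3.5 kcal/mol. In this class, with 256 steps counted, the shift has a median of +3.5 kcal/mol, eight of ten from +3.2 kcal/mol to +4.2 kcal/mol; this step is among those counted and lies inside that span. With a further step of this class in hand, the reaction energy at B3LYP-D3(BJ)/def2-SVP is estimated as the one at B3LYP/def2-SVP plus 3.5 kcal/mol, allowing 0.7 kcal/mol, as far as that span reaches from the median; that margin is on the change of level alone. Worked on this step, -43.9 kcal/mol plus 3.5 kcal/mol makes -40.4 kcal/mol: the value at B3LYP-D3(BJ)/def2-SVP, to the tenth.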